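Reactant end of the path, all bonds as drawn: `CC[S+:1]([CH2:3][CH3:5])[CH-:6]c1cccnc1`. S1 carries the positive formal charge and three bonds to carbon: one to an unlabelled ethyl group, one to C3, one to C6. C3 and C5 make up the second ethyl group, with C5 as its methyl end, and H5 is one of the three hydrogens on C5. C6 carries the negative formal charge, one hydrogen of its own and the ring. The ring is a six-membered pyridine ring with one nitrogen, and one ring carbon separates the nitrogen from the carbon that bears the side chain.

Now the whole step as drawn: `CC[S+:1]([CH2:3][CH3:5])[CH-:6]c1cccnc1>>[CH2:5]=[CH2:3].CC[S:1][CH2:6]c1cccnc1`. The step drawn here, read from left to right, is an alpha',beta elimination of a free sulfonium ylide over five centres, the ylide carbon taking the beta hydrogen, giving an alkene and a sulfide. Reading the two sides against each other: H5 moves from C5 to C6, with H5-C6 the bond that forms and H5-C5 a bond that breaks. C3-S1 breaks as well, and C5-C3 rises to a double bond. S1 keeps its bonds to the unlabelled ethyl group and to C6, and ends up neutral in the sulfide `CC[S:1][CH2:6]c1cccnc1`, with the alkene `C=C` as the second product. C6 ends up neutral too, with two hydrogens. The ring is the same on both sides.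

Two conventions for what comes next. By bond order is meant the Wiberg bond order in the IAO basis. What follows is electronic energy at B3LYP-D3(BJ)/def2-SVP in the gas phase, with each barrier counted from the minimum at the reactant end of the path, wherever nothing else is named.

Atoms to look at along the way: H5, with its distances to C5 and C6, and S1 with C3. Once 25% of the stretch of the path in which the bonds change lies behind, the electronic energy at B3LYP-D3(BJ)/def2-SVP in the gas phase has come to 5.9 kcal/mol above the minimum at the reactant end of the path; H5-C6 measures 2.18 Å (bond order 0.05), H5-C5 measures 1.11 Å (0.90), C3-S1 measures 2.08 Å (0.64).

How high does the path go? The computed climb is a 13.0 kcal/mol barrier in electronic energy above the minimum at the reactant end of the path at B3LYP-D3(BJ)/def2-SVP in the gas phase. Beside it stands a 22.2 kcal/mol barrier in electronic energy above the minimum at the reactant end of the path at ωB97M-V/def2-TZVP//B3LYP-D3(BJ)/def2-SVP in the gas phase.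

Where on the stretch does the transition state lie? The transition state is reached at 57% of the stretch of the path in which the bonds change. Judged by how far the bond changes have come, the transition state is early. Along the path the bonds change in one stage.

Now the transfer of H5: do H5-C5 and H5-C6 change together or one after the other? Along the path H5-C5 and H5-C6 change together. And how do H5-C5 and H5-C6 stand against each other at the saddle point? At the transition state, H5-C5 and H5-C6 are about equally far along.

Back to H5, now with C6 in view, and to C3-S1. Once 75% of the stretch of the path in which the bonds change lies behind, the electronic energy at B3LYP-D3(BJ)/def2-SVP in the gas phase has come to 4.6 kcal/mol below the minimum at the reactant end of the path; H5-C6 measures 1.12 Å (bond order 0.83), H5-C5 measures 1.81 Å (0.09), C3-S1 measures 2.56 Å (0.14).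

From the point at 75% of that stretch the energy has 18.3 kcal/mol yet to fall to the minimum at the product end of the path. The step as drawn comes out with a reaction energy of -22.9 kcal/mol in electronic energy between the minima at the two ends of the path at B3LYP-D3(BJ)/def2-SVP in the gas phase.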